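One look at `O=[c:5]1[o:2][c:7](-c2ccccc2)[n:3][n:8]1-c1cccnc1>>O=[C:5]=[O:2].c1ccc([C:7]#[N+:3][N-:8]c2cccnc2)cc1` and the forecaster thought of a very stable small molecule leaving a ring. The step drawn here, read from left to right, is a loss of carbon dioxide from a 1,3,4-oxadiazol-2(3H)-one to a nitrile imine.

Read the left side atom by atom. The ring holds five atoms: O2, C5, N8, N3 and C7. C5 carries a carbonyl oxygen outside the ring, C7 carries a phenyl group, and N8 carries a pyridyl ring. On the right side, O2 and C5 have gone off with that carbonyl oxygen as carbon dioxide. C7, N3 and N8 remain as an open chain with the phenyl group at one end and the pyridyl ring at the other, and as drawn that chain has a plus charge on N3 and a minus charge on N8. Two ring bonds break, C7-O2 and N8-C5. C7-N3 rises to a triple bond, and C5-O2 rises to a double bond.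

The forecaster reasoned that breaking up a ring with some delocalization to make a high-energy dipole would be demanding. It expected the phenyl group on C7 to support that carbon and the pyridyl group on N8 to spread out negative charge, and it thought that both would lower the barrier somewhat. It guessed a figure for the barrier from these points.

The forecaster reasoned that the two ring bonds should break unevenly. It pictured C7-O2 as an ester-like bond whose rupture would create triple-bond character between C7 and N3, and it expected that bond to stretch the more. It pictured N8-C5 as a stronger amide-like bond held by conjugation with the carbonyl, and it expected that bond to stretch less. The forecaster guessed a figure for each stretched bond. The forecaster reasoned that forming carbon dioxide would help and the electronic demand would hinder, and it concluded that the transition state should sit roughly midway along the path.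

How high is the climb? Barriers are counted from the reactant at its lowest located minimum; unless something else is named they are given in free energy (low modes after Grimme, 1 atm), in the gas phase, at PBE0-D3(BJ)/def2-SVP//B3LYP-D3(BJ)/def2-SVP. The calculation arrives at a barrier in free energy (low modes after Grimme, 1 atm) above the reactant at its lowest located minimum at PBE0-D3(BJ)/def2-SVP//B3LYP-D3(BJ)/def2-SVP in the gas phase that comes to 54.6 kcal/mol. The blind forecast of 36.0 kcal/mol for the barrier in free energy (low modes after Grimme, 1 atm) above the reactant at its lowest located minimum at PBE0-D3(BJ)/def2-SVP//B3LYP-D3(BJ)/def2-SVP in the gas phase was 18.6 kcal/mol too low. The end of the step comes with a reaction energy of 34.3 kcal/mol in free energy (low modes after Grimme, 1 atm) between the separate, relaxed molecules of the two sides at PBE0-D3(BJ)/def2-SVP//B3LYP-D3(BJ)/def2-SVP in the gas phase.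

Now the two ring bonds, one at a time, beginning with the carbon-oxygen bond. The intact ring has a C7-O2 distance of 1.36 Å at the reactant end of the path. That bond then reaches a C7-O2 distance of 2.31 Å at the transition state. The forecast of 2.02 Å for C7-O2 was 0.29 Å too short.

The nitrogen-carbon bond of the ring comes next. The optimised ring has an N8-C5 distance of 1.39 Å at the reactant end of the path. That bond then reaches an N8-C5 distance of 1.76 Å at the transition state. The forecast of 1.72 Å for N8-C5 was 0.04 Å too short, which counts as a hit.

Lengths give the geometry, and the state of the bonding needs its own measure. Here charges are IAO charges and bond orders are Wiberg bond orders in the IAO basis, at B3LYP-D3(BJ)/def2-SVP. The two breaking bonds show a bond order of 0.15 for C7-O2 at the transition state and a bond order of 0.53 for N8-C5. C7-O2 has covered 86% of the way to its product bond order, while N8-C5 has covered 53% of the way to its product bond order. The bonds inside the two fragments show a bond order of 2.18 for C7-N3 and a bond order of 1.61 for C5-O2.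

The two ring atoms bound for carbon dioxide can be traced by charge as well. The ring oxygen appears as O2 with a charge of -0.30 e at the reactant end of the path, then O2 with a charge of -0.49 e at the transition state. Its carbon neighbour appears as C5 with a charge of 0.54 e at the reactant end of the path, then C5 with a charge of 0.59 e at the transition state.

What remains is the overall look of the step. The path has a single stage. The two breaking bonds show a synchronicity of 0.77 at the transition state. On average the two breaking bonds stand at 70% of their change in bond order at the transition state. The blind forecast that the transition state would be central does not hold: this is a late transition state. For steps of this kind the more reliable ωB97M-V/def2-TZVP puts the reaction energy about 4 kcal/mol lower than PBE0-D3(BJ)/def2-SVP does, which would make it about +30 kcal/mol in free energy for this step.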